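The bonds at stake can be read from `CCC[N+:2]([BH3-:6])=[CH2:1]>>CCC[N:2]([BH2:6])[CH3:1]`: H6-C1 forms and B6-H6 breaks. H6 starts on boron B6 and ends on carbon C1, and both of those atoms are bonded to nitrogen N2. C1-N2 is drawn double on the left and drops to a single bond on the right. The left side carries a formal plus on N2 and a formal minus on B6, and the right side is drawn neutral. The propyl chain stays on N2 throughout, and B6 keeps two hydrogens.

The step drawn here, read from left to right, is a hydride shift from boron to carbon in the Lewis adduct of a borane and an imine. The step starts from the Lewis adduct of the borane and the imine, and the B-N bond stays; the saddle point and the path are computed here for that adduct alone, in the gas phase.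

When I read a computed step, I want one number for it, yet one saddle point can be quoted in several honest ways. How high is the climb from the adduct to the saddle point? From which zero is it counted? How far does the figure move when the same geometries get other levels of theory? And what do solvent models do to it?

First, the terms of the count: the level is ωB97M-V/def2-TZVP//B3LYP-D3(BJ)/def2-SVP in the gas phase, the energies are given in electronic energy and a barrier is counted from the reactant at its lowest located minimum, unless something else is named. For the climb from the adduct, the calculation finds a barrier that comes to 29.0 kcal/mol above the reactant at its lowest located minimum, in electronic energy at ωB97M-V/def2-TZVP//B3LYP-D3(BJ)/def2-SVP in the gas phase.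

That count has one zero. The path itself begins at a minimum of its own on the reactant side, and that is a second place to start from. From that second zero, the calculation has a barrier that comes to 27.0 kcal/mol above the minimum at the reactant end of the path, in electronic energy at ωB97M-V/def2-TZVP//B3LYP-D3(BJ)/def2-SVP in the gas phase. Both figures belong to one saddle point, so anyone quoting the step has to name the zero along with the figure.

Now the geometries stay put and only the level used for the energy changes. The barrier in electronic energy above the reactant at its lowest located minimum in the gas phase, always with the saddle point and the minima on both sides as optimised at B3LYP-D3(BJ)/def2-SVP, comes to 30.3 kcal/mol at B3LYP-D3(BJ)/def2-SVP, 29.2 kcal/mol at B3LYP/6-31G(d), 30.2 kcal/mol at B3LYP-D3(BJ)/def2-TZVP, 28.4 kcal/mol at PBE0-D3(BJ)/def2-TZVP and 29.0 kcal/mol at ωB97M-V/def2-TZVP. Each of these can be set against the geometry's own level. From B3LYP-D3(BJ)/def2-SVP to B3LYP/6-31G(d)//B3LYP-D3(BJ)/def2-SVP the barrier, counted from the reactant at its lowest located minimum, falls by 1.1 kcal/mol; both barriers are in electronic energy in the gas phase. In the second comparison, from B3LYP-D3(BJ)/def2-SVP to B3LYP-D3(BJ)/def2-TZVP//B3LYP-D3(BJ)/def2-SVP the barrier, counted from the reactant at its lowest located minimum, moves by 0.1 kcal/mol: the two values count as about the same; both barriers are in electronic energy in the gas phase. And in the third, from B3LYP-D3(BJ)/def2-SVP to PBE0-D3(BJ)/def2-TZVP//B3LYP-D3(BJ)/def2-SVP the barrier, counted from the reactant at its lowest located minimum, falls by 1.9 kcal/mol; both barriers are in electronic energy in the gas phase.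

Two solvents come in next, each with two continuum models. For the first solvent, at B3LYP-D3(BJ)/def2-SVP, in electronic energy, a conductor-like polarizable continuum model of toluene in place of the gas phase raises the barrier, counted from the reactant at its lowest located minimum, by 1.6 kcal/mol. With its second model, at B3LYP-D3(BJ)/def2-SVP, in electronic energy, the SMD (solvation model based on density) continuum model of toluene in place of the gas phase raises the barrier, counted from the reactant at its lowest located minimum, by 1.8 kcal/mol. Turning to the other solvent, at B3LYP-D3(BJ)/def2-SVP, in electronic energy, a conductor-like polarizable continuum model of acetonitrile in place of the gas phase raises the barrier, counted from the reactant at its lowest located minimum, by 2.9 kcal/mol. With its second model, at B3LYP-D3(BJ)/def2-SVP, in electronic energy, the SMD (solvation model based on density) continuum model of acetonitrile in place of the gas phase raises the barrier, counted from the reactant at its lowest located minimum, by 3.5 kcal/mol.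

That leaves the far end of the path, where the former H6 stands on C1 and the product is `BN(C)CCC`. The step has a reaction energy that comes to -31.5 kcal/mol between the minima at the two ends of the path, in electronic energy at ωB97M-V/def2-TZVP//B3LYP-D3(BJ)/def2-SVP in the gas phase. It also shows a reaction energy that comes to -31.4 kcal/mol between the minima at the two ends of the path, in electronic energy at B3LYP-D3(BJ)/def2-SVP in the gas phase.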